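`O=[C:3]([N:8]=[N+:4]=[N-:5])[CH2:9]Oc1ccccc1>>[N:5]#[N:4].O=[C:3]=[N:8][CH2:9]Oc1ccccc1`

`O=[C:3]([N:8]=[N+:4]=[N-:5])[CH2:9]C1OCCO1>>[N:5]#[N:4].O=[C:3]=[N:8][CH2:9]C1OCCO1`

Each of the two reactions drawn here, read from left to right, is a Curtius rearrangement.

What stays the same in both reactions is the working end of the molecule: an acyl azide, in which the carbonyl carbon C3 carries its oxygen, the azide chain through N8 and the methylene carbon C9. In the phenoxy member and the 1,3-dioxolan-2-yl member alike, C9 changes partner: the C9-C3 bond breaks and the C9-N8 bond forms. The N8-N4 bond breaks as well, which releases N4 and N5 as a nitrogen molecule. The C3-N8 bond rises to a double bond, and the N4-N5 bond rises to a triple bond.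

The one group that is changed hangs on C9. In the phenoxy member, that atom carries an oxygen joined to a benzene ring. In the 1,3-dioxolan-2-yl member, it carries a ring carbon. That ring has five members, and the carbon attached to the chain stands between its two oxygens. C9 gains a bond to N8 and loses its bond to C3, so the changed group stands directly on a reacting atom.

Each reaction gives two products: the nitrogen molecule, common to both, and an isocyanate that keeps the member's own group on C9.

Each structure is the one optimised at B3LYP-D3(BJ)/def2-SVP, whatever the level of its energy; no lower barrier is named where the two lie within 1.0 kcal/mol; electronic energy and the gas phase apply to every barrier here; either member's barrier starts from the reactant at its lowest located minimum.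

At M06-2X/def2-TZVP the barrier is 33.2 kcal/mol for the phenoxy member and 31.7 kcal/mol for the 1,3-dioxolan-2-yl member: the two lie 1.5 kcal/mol apart, and the 1,3-dioxolan-2-yl member has the lower barrier.

For the phenoxy member the barrier at ωB97M-V/def2-TZVP is 29.6 kcal/mol, for the 1,3-dioxolan-2-yl member it is 27.7 kcal/mol, a gap of 1.9 kcal/mol with the 1,3-dioxolan-2-yl member as the lower.

The phenoxy member's barrier moves by -3.6 kcal/mol from M06-2X/def2-TZVP to ωB97M-V/def2-TZVP, the 1,3-dioxolan-2-yl member's by -4.0 kcal/mol; the gap between the two, counted as the 1,3-dioxolan-2-yl member's barrier less the phenoxy member's, changes from -1.5 kcal/mol to -1.9 kcal/mol, by 0.4 kcal/mol.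

Across 238 counted pairs of 183 reactions in this class, the same change of level moves a barrier by 3.9 kcal/mol in the median and a pair's gap by 0.1 kcal/mol, sizes without sign; eight of ten gaps move by 0.4 kcal/mol or less; the order that is called at M06-2X/def2-TZVP, in 87 pairs, stands at ωB97M-V/def2-TZVP in 78, is turned round in none and is too close to call in 9; this pair is one of those counted.

Should a further pair of this class come up, carry the gap over from M06-2X/def2-TZVP to ωB97M-V/def2-TZVP unchanged and allow 0.4 kcal/mol, which covers eight cases of ten; a single barrier is another matter: its median move, 3.9 kcal/mol, is at least twice the gap's, 0.1 kcal/mol; how true either level is lies outside these numbers.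

With 0.4 kcal/mol, the move of this pair's gap lies within the allowance of 0.4 kcal/mol; the 1,3-dioxolan-2-yl member has the lower barrier at M06-2X/def2-TZVP and at ωB97M-V/def2-TZVP alike: the order holds.

How often such an estimate holds was counted on some computed cases of the class; for further cases it may hold less often.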